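Start with what the forecaster could see, and what it could not. It had the two drawn structures, the list of bonds that change, and the method. It had no number from the calculation. You are in the same position for the next minute, so look at the molecules with me.

To name them: partner A is `C[CH:3]([NH2:9])O`, which bears C3, H3, H9 and N9, and partner B is `[H]/[N:8]=[CH:1]\N=C`, which bears C1 and N8. The whole step is `[H]/[N:8]=[CH:1]\N=C.C[CH:3](O)[NH2:9]>>[H]/[N:9]=[C:3](\C)O.C=N[CH2:1][NH2:8]`.

What has to happen? Read it off the drawing. C3-H3 breaks and N9-H9 breaks, so partner A hands over two hydrogens. H3-C1 forms and H9-N8 forms, so partner B receives them across its terminal carbon-nitrogen double bond. C3 carries a hydroxyl group, a methyl group and the amino nitrogen N9. The reacting atoms C3, H3, C1, N8, H9 and N9 close a ring of six atoms at the transition state.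

Now the forecast. The forecaster pictured both hydrogens moving across that ring without an intermediate. It reasoned that the hydroxyl and amino groups on C3 should push electron density into the carbon-hydrogen bond and make its hydrogen hydride-like. It thought that the neighbouring imine on partner B would help C1 to accept that hydrogen. The forecaster judged the passage of the proton from nitrogen to nitrogen to be the cheap part. The forecaster argued that a hydride moving from carbon to carbon without a metal should still be demanding, since the old bond would have to stretch before the new one gained strength. From this it guessed its barrier, counted from the complex. The forecaster assumed that the exchange would be close to thermoneutral, so it expected a transition state in the middle of the path. Its two guessed lengths at the saddle point were meant to go with that middle position.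

What does the calculation give for the geometry? At the saddle point you find 1.38 Å for H3-C1 and 1.28 Å for H9-N8 and 1.35 Å for C3-H3 and 1.28 Å for N9-H9 at the transition state. For a sense of scale, the calculation starts from C3-H3 at 1.11 Å at the reactant end of the path and finishes with H9-N8 at 1.03 Å at the product end of the path.

How far have the bonds changed? A word on definitions before that: bond orders are Wiberg bond orders in the IAO basis and charges are IAO charges, at B3LYP-D3(BJ)/def2-SVP. With these definitions, on average the four forming and breaking bonds stand at 49% of their change in bond order at the transition state. Bond by bond, at the transition state, H3-C1, H9-N8, C3-H3 and N9-H9 are about equally far along. And the shape of the path? The path has a single stage.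

Now you need energies, and a convention for them: the level is ωB97M-V/def2-TZVP//B3LYP-D3(BJ)/def2-SVP in the gas phase and the energies are given in electronic energy, unless something else is named; a barrier is counted from the complex of the two partners. The calculation gives a barrier of 43.7 kcal/mol in electronic energy above the complex of the two partners at ωB97M-V/def2-TZVP//B3LYP-D3(BJ)/def2-SVP in the gas phase. For the balance of the step it gives a reaction energy of -8.9 kcal/mol in electronic energy between the minima at the two ends of the path at ωB97M-V/def2-TZVP//B3LYP-D3(BJ)/def2-SVP in the gas phase. At this level and between these minima, the step is more downhill than the nearly thermoneutral exchange that the forecaster assumed.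

Where does the cost sit? Split the transition state into its two distorted partners, and the electronic distortion energy of partner A at B3LYP-D3(BJ)/def2-SVP in the gas phase, 48.5 kcal/mol, is larger than that of partner B, 12.2 kcal/mol.

That leaves the guesses, one at a time. On the breaking carbon-hydrogen bond: the blind forecast of 1.35 Å for C3-H3 at the transition state came out exactly right, which counts as a hit. On the new nitrogen-hydrogen bond: the forecast of 1.25 Å for H9-N8 came out 0.03 Å too short, which counts as a hit. On the place of the saddle point along the path: the blind forecast that the transition state would be central holds: this is a central transition state. On the height of the climb: the blind forecast of 32.0 kcal/mol for the barrier in electronic energy above the complex of the two partners at ωB97M-V/def2-TZVP//B3LYP-D3(BJ)/def2-SVP in the gas phase came out 11.7 kcal/mol too low.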